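`C[N-:8][N+:4]#[C:2]C1CC1.FC(F)(F)[C:9]#[N:7]`

A student asks: if only the group on C2 changes, what else changes along with the barrier?

Which quantity goes with the barrier across these four members: the C2-N7 distance at the transition state, or the reaction energy between the two ends of the path?

Start with one member and read the drawing. The cyclopropyl member reacts like this: `C[N-:8][N+:4]#[C:2]C1CC1.FC(F)(F)[C:9]#[N:7]>>C[n:8]1[n:4][c:2](C2CC2)[n:7][c:9]1C(F)(F)F`. Two bonds form, C2-N7 and N8-C9, and the atoms C2, N4, N8, C9 and N7 close into a ring of five atoms in the product, `C[n:8]1[n:4][c:2](C2CC2)[n:7][c:9]1C(F)(F)F`. Both reactants end up whole inside that ring system. All four members share this plan. The partner `[N:7]#[C:9]C(F)(F)F` stays the same throughout, with its trifluoromethyl group on C9. In every member N8 carries a methyl group, and the drawn charges sit on N4, plus, and N8, minus.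

What differs? Only the group on C2, the carbon that takes up the new bond to N7. That group stands directly on a reacting atom, and N4 lies between C2 and N8.

As drawn, the four fall into two pairs. In `C[N-:8][N+:4]#[C:2]C1CC1` and `C[N-:8][N+:4]#[C:2]c1c(F)c(F)c(F)c(F)c1F` a ring carbon is bonded to C2. The cyclopropyl member carries a ring of three carbons, the pentafluorophenyl member a ring of six carbons with five fluorines. In `CCC[C:2]#[N+:4][N-:8]C` and `C[N-:8][N+:4]#[C:2]COC` an open chain is bonded to C2 through a methylene carbon. After that carbon, the propyl member continues with two carbons, the methoxymethyl member with an oxygen and a methyl group.

How high is the climb for each member? To put energies on this, note that here the level is ωB97M-V/def2-TZVP//B3LYP-D3(BJ)/def2-SVP in the gas phase, energies are told in electronic energy and a barrier is measured from the complex of the two partners, save where something else is named. Across the series, in rising order of the barrier in electronic energy above the complex of the two partners at ωB97M-V/def2-TZVP//B3LYP-D3(BJ)/def2-SVP in the gas phase: the cyclopropyl member, 4.2 kcal/mol, and the propyl member, 4.8 kcal/mol, about the same; the methoxymethyl member, 6.5 kcal/mol; the pentafluorophenyl member, 7.8 kcal/mol.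

How far have the new bonds come at the saddle point? For this question, by bond order is meant the Wiberg bond order in the IAO basis, at B3LYP-D3(BJ)/def2-SVP, and the transition state is early in all four members. In the pair with a ring on C2, C2-N7 has covered 11% of the way to its product bond order at the transition state of the cyclopropyl member, and C2-N7 has covered 14% of the way to its product bond order at the transition state of the pentafluorophenyl member. In the pair with a chain on C2, C2-N7 has covered 12% of the way to its product bond order at the transition state of the propyl member, and C2-N7 has covered 13% of the way to its product bond order at the transition state of the methoxymethyl member.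

Does the C2-N7 distance at the transition state go along with the barrier? In the optimised structures, in rising order of the length of C2-N7 at the transition state: the pentafluorophenyl member, 2.33 Å, and the methoxymethyl member, 2.34 Å, about the same; the propyl member, 2.38 Å; the cyclopropyl member, 2.42 Å. Among the four members, in every pair that differs in both, the lower barrier in electronic energy above the complex of the two partners at ωB97M-V/def2-TZVP//B3LYP-D3(BJ)/def2-SVP in the gas phase goes with the longer C2-N7 distance at the transition state; in one further pair the barrier differs though that distance does not.

Now the reaction energies. Does the reaction energy go along with the barrier as well? Across the four, in rising order of the reaction energy in electronic energy between the minima at the two ends of the path at ωB97M-V/def2-TZVP//B3LYP-D3(BJ)/def2-SVP in the gas phase: the cyclopropyl member, -90.8 kcal/mol; the propyl member, -89.5 kcal/mol; the methoxymethyl member, -88.1 kcal/mol, and the pentafluorophenyl member, -88.1 kcal/mol, about the same. Among the four members, in every pair that differs in both, the lower barrier in electronic energy above the complex of the two partners at ωB97M-V/def2-TZVP//B3LYP-D3(BJ)/def2-SVP in the gas phase goes with the lower reaction energy between the minima at the two ends of the path; in one further pair the barrier differs though the reaction energy does not.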